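I start with the drawing: `C[C@H:3]1[CH2:6][C@H:9]1[CH:8]=O>>C/[CH:3]=[CH:9]\[CH2:6][CH:8]=O`. The ring has three carbons: C3, C6 and C9. C3 carries a methyl group. C9 carries the formyl group, and C8 is its carbon. C6 is the ring's methylene, with no group on it. Next I list the bonds. C6-C8 forms. C3-C6 breaks. C9-C8 breaks. C3-C9 rises to a double bond. So C8 moves from C9 to C6, and the ring opens to a chain with an aldehyde end.

What would a forecaster make of this from the structures alone? The forecaster reasoned that C3-C6 would go first, since that ring bond could break with no new bond in place. It thought odd electrons would then sit on C3 and C6. It expected C8 to slide from C9 to C6 through a bridged arrangement with C8 partly bonded to both carbons. The forecaster reasoned that C9-C8 would let go only once C6-C8 was largely formed. It expected the electron left on C9 to pair with C3. That sequence should give two distinct stages over a single saddle. The forecaster judged that cleaving a ring bond would be costly even with the formyl group beside it. It thought the bridging would bring only some relief. The forecaster reasoned that the ring bond would be largely broken while the formyl group had only begun to bridge, so the transition state should be central.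

Two conventions before I go on. The charges are IAO charges and the bond orders are of Wiberg's kind, in the IAO basis. Unless something else is named, an energy here is an electronic energy at B3LYP-D3(BJ)/def2-SVP in the gas phase, and a barrier is counted from the minimum at the reactant end of the path.

C6-C8 and C3-C6 are my bonds to watch: 24% into the stretch of the path in which the bonds change, the electronic energy at B3LYP-D3(BJ)/def2-SVP in the gas phase stands at 52.8 kcal/mol above the minimum at the reactant end of the path; C6-C8 is 1.90 Å long (bond order 0.30), C3-C6 is 1.82 Å long (0.82), C9-C8 is 1.48 Å long (0.99).

Where does the transition state lie? The transition state comes at 56% of the stretch of the path in which the bonds change. The blind forecast that the transition state would be central holds: judged by how far the bond changes have come at the transition state, 55% on average (under 40% early, over 60% late), the transition state is central; the per cent of the stretch says where it lies on the way, which is another measure.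

At that point I add C9-C8 to the two bonds I watch: 56% into the stretch of the path in which the bonds change, the electronic energy at B3LYP-D3(BJ)/def2-SVP in the gas phase stands at 79.7 kcal/mol above the minimum at the reactant end of the path; C6-C8 is 1.60 Å long (bond order 0.77), C3-C6 is 2.16 Å long (0.39), C9-C8 is 1.58 Å long (0.79). So the formyl group's bridging is further along at the transition state than the forecaster guessed.

The point at 56% of that stretch is not the path's end: its energy stands 82.8 kcal/mol above the minimum at the product end of the path. The calculation gives a -3.1 kcal/mol reaction energy in electronic energy between the minima at the two ends of the path at B3LYP-D3(BJ)/def2-SVP in the gas phase.

How high is the barrier? I take from the calculation a barrier in electronic energy above the minimum at the reactant end of the path at ωB97M-V/def2-TZVP//B3LYP-D3(BJ)/def2-SVP in the gas phase that comes to 79.1 kcal/mol. Beside it stands a barrier in electronic energy above the minimum at the reactant end of the path at B3LYP-D3(BJ)/def2-SVP in the gas phase that comes to 79.7 kcal/mol. The blind forecast of 45.0 kcal/mol for the barrier in electronic energy above the minimum at the reactant end of the path at B3LYP-D3(BJ)/def2-SVP in the gas phase lies 34.7 kcal/mol under the calculated value.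

Do the bonds change together or one after the other? Along the path C6-C8 changes before C9-C8. The blind forecast that C3-C6 would change before C6-C8 along the path has the numbers leaning against it: they put C6-C8 ahead, though not by enough on every measure for a firm call.

How many stages? The forecast that the path would run in two stages does not hold: the path has a single stage.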